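How high is the barrier of the step below, and what allowance does a next step of its class need? In `CC[N+:9](=[CH2:3])[O-:4].C/[CH:6]=[N:1]/C>>CC[N:9]1[CH2:3][C@@H:6](C)[N:1](C)[O:4]1`, an ethyl group sits on N9 of the nitrone; N9 carries the formal positive charge and is joined to the negatively charged O4 and, by a double bond, to the bare methylene end C3. In the imine, C6 bears a methyl group and one hydrogen, and N1 bears a methyl group. As drawn, from left to right, this step is a 1,3-dipolar cycloaddition of a nitrone to an imine. This way round is one of two ways in which these two partners could add; calculation alone does not settle which way such partners take in an experiment. C3-C6 forms between the methylene end and the imine carbon, and O4-N1 forms between the nitrone oxygen and the imine nitrogen. C3-N9 drops to a single bond, and C6-N1 drops to a single bond. The transition state is exo, with the reacting atoms in a ring of five atoms. New in the product `CC[N:9]1[CH2:3][C@@H:6](C)[N:1](C)[O:4]1` is the ring closed by the two new bonds: O4 now links N9 to N1, and C6 is a stereocentre. Electronic energies in the gas phase, barriers from the separated molecules; both levels on geometries from B3LYP-D3(BJ)/def2-SVP. This step's barrier reads 22.0 kcal/mol at B3LYP-D3(BJ)/def2-SVP and 27.3 kcal/mol at B3LYP-D3(BJ)/def2-TZVP, a move by +5.3 kcal/mol. Eight of ten of the 65 steps of its class computed alike show a move between +4.1 kcal/mol and +6.7 kcal/mol, with a median of +5.2 kcal/mol: this step lies inside that span. On a next step computed alike the B3LYP-D3(BJ)/def2-SVP barrier and the class's median together estimate the barrier that B3LYP-D3(BJ)/def2-TZVP would give, allowance 1.5 kcal/mol: it held in eight of ten or more of these steps. 5.3 kcal/mol is this step's miss with nothing added, 0.1 kcal/mol its miss with the median added (22.0 kcal/mol gives 27.2 kcal/mol, against 27.3 kcal/mol at B3LYP-D3(BJ)/def2-TZVP); the second is within the allowance. None of the 65 steps counted is this step.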